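A: In `CO/[C:6]([CH:2]=[CH2:9])=[CH:1]\COC/[CH:3]=[CH:8]/C(F)(F)F>>CO[C:6]1=[CH:2][CH2:9][C@H:8](C(F)(F)F)[C@H:3]2COC[C@H:1]12`, a methoxy group sits on C6 and a trifluoromethyl group sits on C8. A chain of carbon, oxygen and carbon links C1 to C3.

B: Where are the double bonds on the left?

A: C9-C2 and C6-C1 are double, with C2-C6 single between them, and C8-C3 is the third double bond.

B: And which bonds have to change?

A: C9-C8 forms, and C1-C3 forms. C2-C6 rises to a double bond. C9-C2 drops to a single bond, C6-C1 drops to a single bond, and C8-C3 drops to a single bond. The drawn product carries a six-membered ring fused to a five-membered ring that holds the oxygen.

A: The step drawn here, read from left to right, is an intramolecular Diels-Alder reaction.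

B: What would one expect from those groups?

A: The forecaster reasoned that the methoxy group on C6 would place the largest frontier amplitude at C1. It reasoned that the trifluoromethyl group on C8 would make C3 the most electrophilic site. It reasoned that the tether would hold C1 and C3 closest together. It expected C1-C3 to change before C9-C8, and it expected both to form through one saddle point with no intermediate.

B: And the height and position of that saddle point?

A: The forecaster argued that the tether and the pairing of the two groups would ease the barrier, while the trans fusion and the lost conjugation of the diene would add to it. It expected a central transition state.

B: What are the numbers counted in?

A: For what comes now, energies are given in electronic energy at B3LYP-D3(BJ)/def2-SVP in the gas phase, unless something else is named, and a barrier is counted from the minimum at the reactant end of the path. By bond order is meant the Wiberg bond order in the IAO basis.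

B: Where does the transition state lie?

A: The transition state comes at 45% of the stretch of the path in which the bonds change. Take C9-C8 and C1-C3 there: 45% into the stretch of the path in which the bonds change, the electronic energy at B3LYP-D3(BJ)/def2-SVP in the gas phase stands at 15.0 kcal/mol above the minimum at the reactant end of the path; C9-C8 is 2.42 Å long (bond order 0.28), C1-C3 is 2.16 Å long (0.36). As for its place on the path, the blind forecast that the transition state would be central does not hold: judged by how far the bond changes have come, the transition state is early.

B: How high is the climb?

A: The calculation gives a barrier in electronic energy above the minimum at the reactant end of the path at B3LYP-D3(BJ)/def2-SVP in the gas phase that comes to 15.0 kcal/mol, beside a barrier in electronic energy above the minimum at the reactant end of the path at ωB97M-V/def2-TZVP//B3LYP-D3(BJ)/def2-SVP in the gas phase that comes to 19.7 kcal/mol. The blind forecast of 24.0 kcal/mol for the barrier in electronic energy above the minimum at the reactant end of the path at B3LYP-D3(BJ)/def2-SVP in the gas phase came out 9.0 kcal/mol too high.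

B: Do C1-C3 and C9-C8 change together or one after the other?

A: C1-C3 is half changed at 53% of the stretch of the path in which the bonds change, and C9-C8 is half changed at 59% of that stretch. The blind forecast that C1-C3 would change before C9-C8 along the path has the numbers leaning for it: they put C1-C3 ahead, though not by enough on every measure for a firm call.

B: How many stages does the path have?

A: The forecast that the path would run in one stage holds: the path has a single stage.

B: What do C9-C8 and C1-C3 look like at the last point you have?

A: 99% into the stretch of the path in which the bonds change, the electronic energy at B3LYP-D3(BJ)/def2-SVP in the gas phase stands at 24.9 kcal/mol below the minimum at the reactant end of the path; C9-C8 is 1.70 Å long (bond order 0.92), C1-C3 is 1.58 Å long (0.93). The point at 99% of that stretch is not the path's end: its energy stands 18.1 kcal/mol above the minimum at the product end of the path. The whole step has a reaction energy in electronic energy between the minima at the two ends of the path at B3LYP-D3(BJ)/def2-SVP in the gas phase that comes to -43.0 kcal/mol.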